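I start with the frontier orbitals of the two molecules in `N#CC[C:6]#[N+:1][S-:8].C[C:4](C)=[N:9]C1CC1>>C[C:4]1(C)[S:8][N:1]=[C:6](CC#N)[N:9]1C1CC1`, where partner A is `N#CC[C:6]#[N+:1][S-:8]`, which bears N1, C6 and S8, and partner B is `C[C:4](C)=[N:9]C1CC1`, which bears C4 and N9. Partner A brings the HOMO of partner A at -6.3 eV at B3LYP-D3(BJ)/def2-SVP and the LUMO of partner A at -1.2 eV at B3LYP-D3(BJ)/def2-SVP. Partner B brings the HOMO of partner B at -6.5 eV at B3LYP-D3(BJ)/def2-SVP and the LUMO of partner B at 0.2 eV at B3LYP-D3(BJ)/def2-SVP. Which filled orbital reaches which empty one across the smaller gap? The gap from the HOMO of partner B to the LUMO of partner A at B3LYP-D3(BJ)/def2-SVP, 5.3 eV, is smaller than the gap from the HOMO of partner A to the LUMO of partner B at B3LYP-D3(BJ)/def2-SVP, 6.5 eV.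

The step drawn here, read from left to right, is a 1,3-dipolar cycloaddition of a nitrile sulfide to an imine.

Now the drawing itself. Two new bonds form, C6-N9 and S8-C4. The product is a five-membered ring. C6-N1 is drawn triple on the left and double on the right, and N9-C4 drops to a single bond. Neither of these two comes apart, so each pair of atoms stays joined. Around the reacting atoms, C6 carries a methylene with a cyano group, C4 carries two methyl groups, and N9 carries a cyclopropyl ring. S8 sits at the end of partner A, bonded to N1 alone.

In what comes next, by bond order is meant the Wiberg bond order in the IAO basis, by charge the IAO charge, at B3LYP-D3(BJ)/def2-SVP. What is open? Do the two new bonds grow at one pace, or does one run ahead? Where on the path does the saddle point lie? Which partner has handed over electrons by then? How high is the climb, and where does the step end?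

The optimised saddle point, with a single imaginary frequency of 286i cm-1, has C6-N9 at 2.03 Å and S8-C4 at 3.10 Å at the transition state. For scale, the finished ring has a C6-N9 distance of 1.39 Å at the product end of the path and an S8-C4 distance of 1.87 Å. The new bonds carry a bond order of 0.33 for C6-N9 at the transition state and a bond order of 0.12 for S8-C4. The old multiple bonds carry a bond order of 2.19 for C6-N1 and a bond order of 1.69 for N9-C4. At the transition state, S8-C4 is less advanced than C6-N9. C6-N9 stands at 29% of its change in bond order at the transition state, and S8-C4 stands at 13% of its change in bond order. In the motion over the saddle, C6-N9 makes up 85% of the stretching of the two forming bonds in the imaginary mode. As for the place on the path, the saddle point is early, and the two forming bonds have made 21% of their change in bond order on average at the transition state.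

Which partner has handed over electrons at this point? Partner B has given up 0.17 e of charge at the transition state.

That leaves the energy. For what comes now, unless the sentence names something else, read every energy as electronic energy at ωB97M-V/def2-TZVP on geometries from B3LYP-D3(BJ)/def2-SVP in the gas phase and every barrier as measured from the separated molecules. How high is the climb? The calculation gives a barrier that comes to -0.6 kcal/mol above the separated molecules, in electronic energy at ωB97M-V/def2-TZVP//B3LYP-D3(BJ)/def2-SVP in the gas phase. Beside it stands a barrier that comes to 10.1 kcal/mol above the complex of the two partners, in electronic energy at ωB97M-V/def2-TZVP//B3LYP-D3(BJ)/def2-SVP in the gas phase. The minus sign means that the saddle point lies below the separated molecules, which first bind to a complex 10.7 kcal/mol below them. And the end of the step? The path arrives at a reaction energy of -55.3 kcal/mol between the separate, relaxed molecules of the two sides, in electronic energy at ωB97M-V/def2-TZVP//B3LYP-D3(BJ)/def2-SVP in the gas phase.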